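`CC(=O)O[C@:8]1(C)[CH2:6][CH:2]=[N:9]1>>CC(=O)O/[C:8](C)=[N:9]/[CH:2]=[CH2:6]`

`C[C@:8]1(c2ccc(F)cc2)[CH2:6][CH:2]=[N:9]1>>C/[C:8](c1ccc(F)cc1)=[N:9]\[CH:2]=[CH2:6]`

One class holds both reactions shown: taken from left to right as drawn, either one is a four-electron ring opening of a 1-azetine.

Same skeleton and same labels in both, so the bond changes only need writing down once. Both left-hand sides are a four-membered ring holding one nitrogen, with a methyl group on the ring carbon opposite the double bond's carbon. Atom by atom: C8 is bonded to C6 and N9, C6 is a methylene carbon bonded to C2, and C2 is double-bonded to N9. Both right-hand sides are open chains: C6 is a terminal methylene on C2, C2 is bonded to N9, and N9 is bonded to C8. C6-C8 breaks. No pair of atoms is newly joined on the right-hand side. C6-C2 rises to a double bond, N9-C8 rises to a double bond, and C2-N9 drops to a single bond.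

The one thing that differs between the two is the other substituent on C8. The acetoxy member has an acetoxy group there, bonded to C8 through its single-bonded oxygen. The 4-fluorophenyl member has a 4-fluorophenyl group, bonded to C8 through a ring carbon, with the fluorine para to that carbon. On both sides of both reactions, this group sits directly on C8, an atom whose bonds change.

What is compared throughout is the electronic reaction energy in the gas phase; structures are not part of the comparison: reactants and products are those optimised at B3LYP-D3(BJ)/def2-SVP for both levels; one definition serves both members: right-hand side less left-hand side, taken between the reactant and the product, each at its lowest located minimum; lower means more negative or less positive, and a lower member is named only where the two differ by more than 1.0 kcal/mol.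

Taken at B3LYP-D3(BJ)/def2-SVP, the reaction energy is -10.4 kcal/mol in the acetoxy member's case and -12.8 kcal/mol in the 4-fluorophenyl member's; the two differ by 2.4 kcal/mol, with the 4-fluorophenyl member the lower.

The acetoxy member has a reaction energy of -4.7 kcal/mol at ωB97M-V/def2-TZVP, the 4-fluorophenyl member one of -5.7 kcal/mol; the two differ by 1.0 kcal/mol: too close to call.

The difference, the 4-fluorophenyl member's reaction energy less the acetoxy member's, is itself a reaction energy: that of a formal exchange, the 4-fluorophenyl member's reaction run forwards and the acetoxy member's run backwards.

On going from B3LYP-D3(BJ)/def2-SVP to ωB97M-V/def2-TZVP the reaction energy of the acetoxy member shifts by +5.7 kcal/mol, the one of the 4-fluorophenyl member by +7.1 kcal/mol; the difference was -2.4 kcal/mol and becomes -1.0 kcal/mol: a change of 1.4 kcal/mol.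

From 336 reactions of this class 399 pairs were formed and counted: 0.8 kcal/mol is the median size of a difference's change, 5.2 kcal/mol that of a reaction energy's shift; in eight pairs out of ten the change is 1.6 kcal/mol or less; a lower member can be named at B3LYP-D3(BJ)/def2-SVP in 308 pairs: at ωB97M-V/def2-TZVP the same member is lower in 261, the other in none, and the call is too close in 47; this pair is part of that count.

For a pair of the class that was not counted, the difference at B3LYP-D3(BJ)/def2-SVP serves as the estimate at ωB97M-V/def2-TZVP, to within 1.6 kcal/mol eight times out of ten; the lower member stays the lower in 261 of 308 pairs that can be ranked; single reaction energies are shifted at least twice as much, 5.2 kcal/mol against 0.8 kcal/mol in the median; the counts compare one setting with the other and give no verdict on either level.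

For this pair the rule is off by 1.4 kcal/mol, a miss within the 1.6 kcal/mol that covers eight pairs in ten; the ranking that can be given at B3LYP-D3(BJ)/def2-SVP, with the 4-fluorophenyl member lower, is too close to call at ωB97M-V/def2-TZVP.

How often such an estimate holds was counted on some computed cases of the class; for further cases it may hold less often.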